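Which bonds have to be broken and made in `COC(=O)[C:5]1=[C:2](OC)[CH2:7][C:4](=O)[O:8][CH2:6]1>>COC(=O)[C:5]([C:2](OC)=[CH2:7])=[CH2:6].O=[C:4]=[O:8]`, and what barrier does the step carry?

The step drawn here, read from left to right, is a retro-hetero-Diels-Alder loss of carbon dioxide from a 3,6-dihydro-2-pyranone to a diene.

C7-C4 and C6-O8 have to break: two bonds of the ring. No pair of atoms that stand apart in the reactant becomes bonded. What is made lies between atoms already joined: C7-C2 rises to a double bond, C5-C6 rises to a double bond, and O8-C4 rises to a double bond. C2-C5 drops to a single bond.

The reactant is a single six-membered ring that runs from C5 to C2, C7, C4, O8 and C6, and back to C5. C5 and C2 share the one carbon-carbon double bond of the ring. C5 carries a methyl ester group outside the ring, and C2 carries a methoxy group. C7 is a methylene group between C2 and C4, and C6 is a methylene group between C5 and O8. Both bear two hydrogens and nothing else. C4 is the carbonyl carbon of the ring ester: it bears a doubly bonded oxygen outside the ring and a single bond to the ring oxygen O8.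

The products are two separate molecules. One is carbon dioxide, with C4 between O8 and the carbonyl oxygen. The other is an open-chain diene with C7 and C6 as its two methylene ends, the methoxy group on C2 and the methyl ester group on C5.

Counted from the reactant at its lowest located minimum: electronic energies, gas phase, geometries from B3LYP-D3(BJ)/def2-SVP throughout.

-3.1 kcal/mol: by so much this step's barrier moves from B3LYP-D3(BJ)/def2-SVP, 32.8 kcal/mol, to B3LYP-D3(BJ)/def2-TZVP, 29.7 kcal/mol.

Its class, 476 steps computed alike, has a median of -2.9 kcal/mol for that change, with eight of ten from -3.5 kcal/mol to -2.3 kcal/mol: this step lies inside that span.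

Add the class's median to a barrier at B3LYP-D3(BJ)/def2-SVP: in eight of ten or more of these steps the sum lay within 0.6 kcal/mol of the barrier at B3LYP-D3(BJ)/def2-TZVP; on a next step of the class allow for as much.

Held against this step: the sum, 29.9 kcal/mol, lies 0.2 kcal/mol from the barrier at B3LYP-D3(BJ)/def2-TZVP, 29.7 kcal/mol: inside the allowance.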